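Which bonds change in the ring opening `CO[C:1]1=[C:2](OC)[C@H:7](C(C)(C)C)[C:5]1=O>>CO[C:1](/[C:2](OC)=[CH:7]/C(C)(C)C)=[C:5]=O`, and how high is its barrier? C5-C7 breaks, C5-C1 rises to a double bond, C2-C7 rises to a double bond and C1-C2 drops to a single bond. No bond forms between atoms that stand unbonded in the reactant, so the step consists of one bond lost and three bonds whose order changes.

The reactant `CO[C:1]1=[C:2](OC)[C@H:7](C(C)(C)C)[C:5]1=O` is a cyclobutenone, a four-membered carbon ring with one double bond and one ketone carbon. Going round the ring, the atoms are C1, C2, C7 and C5. C1 and C2 are the two doubly bonded ring carbons, and each carries a methoxy group. C7 is the one saturated ring carbon and the one stereocentre; it carries a hydrogen and the tert-butyl group. C5 is the carbonyl carbon, joined to C1 and C7 inside the ring and to its oxygen outside it.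

Cutting the ring between C5 and C7 leaves an open chain of the same four carbons, running C7, C2, C1, C5. In curved arrows, the pair that joined C5 to C7 goes between C2 and C7, and the pair of the ring double bond goes between C1 and C5. The product `CO[C:1](=[C:5]=O)/[C:2](=[CH:7]/C(C)(C)C)OC` is therefore a vinylketene: C5 ends up doubly bonded on both sides, to C1 and to its oxygen, and the other double bond of the chain lies between C2 and C7. Every atom of the reactant is still there in the product, so this is an isomerisation of one molecule.

Energies are electronic, at B3LYP-D3(BJ)/def2-SVP; the barrier is counted from the minimum at the reactant end of the path; each number in a solvent rests on single points at the gas-phase geometries and is set against the gas phase; 0.5 kcal/mol or less counts as about the same. For this ring opening the calculation finds a barrier of 28.5 kcal/mol in the gas phase. The methoxy groups stand on C1 and C2 in both structures. The conductor-like model raises the barrier by 1.2 kcal/mol in acetonitrile and raises it by 0.7 kcal/mol in toluene. SMD raises the barrier by 1.2 kcal/mol in acetonitrile and raises it by 0.7 kcal/mol in toluene. The tert-butyl group stands on C7 in both structures. For each solvent the two continuum models, the conductor-like one and SMD, give barriers within 0.5 kcal/mol of each other. C5 holds its oxygen in both structures. Charges are IAO charges. The labelled atoms are the four ring carbons of the reactant as drawn, C1, C2, C5 and C7: C5-C7 breaks, C5-C1 and C2-C7 rise to double bonds, and C1-C2 drops to a single bond. At the transition state the labelled atoms bear about as much charge, signs aside, as at the reactant end of the path. In every 100 steps computed alike whose labelled atoms bear about as much charge, signs aside, at the transition state, acetonitrile in the conductor-like model lowers the barrier in 46, raises it in 18 and leaves it about the same in 36: this step belongs to the 18 with the higher barrier; in SMD acetonitrile raises this step's barrier.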